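Bonds to make and break, by atom label, in `C=[C:2]1[CH-:8][C@H:3](C)[N+:1]1(N)N>>C=[C:2](/[CH:8]=[CH:3]\C)[N:1](N)N`. In this step a carbon-nitrogen bond breaks and a carbon-carbon single bond becomes a double bond; the steps of its class, steps that start from one molecule, taken from a public data set and computed anew, all share this pattern of bonds between the same elements. In the steps of one class the same bonds change and the same ones share an atom; the members have at most 10 non-hydrogen atoms.

N1-C3 breaks and C8-C3 rises to a double bond. The reactant is drawn as a four-membered ring of N1, C2, C8 and C3, with two opposite formal charges and no net charge. N1 carries the formal plus charge and has four bonds: to C2, to C3 and to two amino groups, each joined through its own nitrogen. C2 bears an exocyclic methylene group on a double bond. C8 lies between C2 and C3, with one hydrogen and the formal minus charge. C3 carries one hydrogen and a methyl group, and is a stereocentre as drawn.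

The product is an open chain with no formal charges. New in it is the C8-C3 double bond, drawn cis: C2 on C8 and the methyl group on C3 stand on the same side. C3 now bears its hydrogen and methyl group beside C8 and is no stereocentre, C8 is a neutral alkene carbon, and N1 is a neutral nitrogen with three bonds, to C2 and the two amino groups.

On geometries from B3LYP-D3(BJ)/def2-SVP throughout: electronic energies in the gas phase, with barriers from the minimum at the reactant end of the path. -0.5 kcal/mol: by so much this step's barrier moves from M06-2X/def2-TZVP, 13.9 kcal/mol, to ωB97M-V/def2-TZVP, 13.4 kcal/mol. The 87 steps of its class computed alike show -0.9 kcal/mol in the median for that change, eight of ten between -1.5 kcal/mol and -0.3 kcal/mol: this step lies inside that span. For a next step computed alike expect the barrier at ωB97M-V/def2-TZVP within 0.6 kcal/mol of its barrier at M06-2X/def2-TZVP plus the class's median: the sum lay that near in eight of ten or more of the steps counted. With nothing added this step's barriers at M06-2X/def2-TZVP and at ωB97M-V/def2-TZVP lie 0.5 kcal/mol apart; the sum with the median, 13.0 kcal/mol, is 0.4 kcal/mol off, within the allowance. This step is itself among the 87 steps counted.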